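`COC[N:4]=[N+:7]=[N-:9].NC(=O)[CH:2]=[CH2:8]`

As drawn, a methoxymethyl group sits on N4 of the azide and a carboxamide group sits on C2 of the alkene: `COC[N:4]=[N+:7]=[N-:9].NC(=O)[CH:2]=[CH2:8]>>COC[N:4]1[N:7]=[N:9][C@H:2](C(N)=O)[CH2:8]1`.

The step drawn here, read from left to right, is a 1,3-dipolar cycloaddition of an azide to an alkene.

What is each molecule? The azide `COC[N:4]=[N+:7]=[N-:9]` is methoxymethyl azide, a chain of three nitrogens, N4, N7 and N9, drawn with a formal plus charge on N7 and a formal minus charge on N9. N4 carries the methylene carbon of the methoxymethyl group, and the oxygen on that carbon bears a methyl group. N9 has N7 as its one neighbour. The alkene `[CH2:8]=[CH:2]C(N)=O` is acrylamide. Its C2 and C8 are joined by a double bond. C2 bears one hydrogen and the carbonyl carbon of the carboxamide group, and C8 is a methylene end with two hydrogens.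

Which atoms meet? Two bonds form. The new bond N4-C8 links the substituted end of the azide to the methylene end of the alkene. The new bond N9-C2 links the unsubstituted end of the azide to the alkene carbon that bears the carboxamide group. N4-N7 drops to a single bond, and C8-C2 drops to a single bond. The methoxymethyl and carboxamide groups take no part in these changes.

What is new in the product? The structure `COC[N:4]1[CH2:8][C@@H:2](C(N)=O)[N:9]=[N:7]1` holds a five-membered ring of N4, N7, N9, C2 and C8, drawn with no formal charges. N4 now bears the methoxymethyl group and C8. C2 now bears N9 beside its hydrogen and carboxamide group, and it is drawn as a stereocentre of one defined configuration.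

Gas phase, electronic energies, barriers from the separated molecules; the geometries come from B3LYP-D3(BJ)/def2-SVP. 6.8 kcal/mol at B3LYP-D3(BJ)/def2-SVP, 13.7 kcal/mol at ωB97M-V/def2-TZVP: this step's barrier moves by +6.9 kcal/mol between the two. For that change the class's median is +6.3 kcal/mol over 443 steps computed alike; eight of ten lie between +5.4 kcal/mol and +7.2 kcal/mol; this step lies inside that span. The barrier at B3LYP-D3(BJ)/def2-SVP with the class's median added came within 0.9 kcal/mol of the barrier at ωB97M-V/def2-TZVP in eight of ten or more of these steps: allow for as much on a next step of the class. This step's own sum, 13.1 kcal/mol, misses its barrier at ωB97M-V/def2-TZVP by 0.6 kcal/mol: within the allowance.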